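`C[C:2](C)=[N+:1]=[N-:3].C[N:9]=[CH2:6]`

Two methyl groups sit on C2 of the diazo compound and one methyl group sits on N9 of the imine, as you can read from the reaction: `C[C:2](C)=[N+:1]=[N-:3].C[N:9]=[CH2:6]>>C[C:2]1(C)[N:1]=[N:3][N:9](C)[CH2:6]1`. The step drawn here, read from left to right, is a 1,3-dipolar cycloaddition of a diazo compound to an imine. What do you have on the left? The diazo compound is a chain of three atoms: C2, N1 and N3. C2 is the carbon end; it bears its two methyl groups and no hydrogen, and a double bond joins it to N1. N1 carries the formal positive charge, and N3, the terminal nitrogen, carries the formal negative charge. And the imine? Its reacting atoms are C6 and N9. C6 is a methylene end with two hydrogens, N9 bears the methyl group, and a double bond joins these two atoms. Which bonds must change? Two bonds form, and each joins one molecule to the other. C2-C6 forms between the two carbon atoms. N3-N9 forms between the terminal nitrogen of the diazo compound and the nitrogen of the imine. C2-N1 drops to a single bond, and C6-N9 drops to a single bond. What shape does the calculation give the saddle point? There the reacting atoms form a ring of five atoms. What is new in the product? It has a ring of five atoms made up of C2, N1, N3, N9 and C6, and N1 and N3 bear no formal charge. C2 now bears its two methyl groups as a ring carbon, and N9 bears its methyl group as a ring nitrogen. The geometries come from B3LYP-D3(BJ)/def2-SVP; the barriers, electronic energies in the gas phase, count from the separated molecules. This step's barrier is 11.5 kcal/mol at B3LYP-D3(BJ)/def2-SVP and 13.9 kcal/mol at ωB97M-V/def2-TZVP: it moves by +2.4 kcal/mol. Among the 46 steps of its class computed alike the median move is +3.2 kcal/mol; between +1.9 kcal/mol and +4.0 kcal/mol lie eight of ten: this step lies inside that span. The barrier at B3LYP-D3(BJ)/def2-SVP with the class's median added came within 1.3 kcal/mol of the barrier at ωB97M-V/def2-TZVP in eight of ten or more of these steps: allow for as much on a next step of the class. For this step the sum is 14.7 kcal/mol and the barrier at ωB97M-V/def2-TZVP 13.9 kcal/mol: 0.8 kcal/mol apart, within the allowance; with nothing added the two barriers lie 2.4 kcal/mol apart; this step is one of the 46 steps counted.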